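`CC(C)(C)c1cccc[c:7]1[N+:1]#[C-:9]`

Reading the drawn structures first: ring carbon C7 carries the isocyanide group through N1, C9 is its terminal carbon, and the ring position next to C7 carries a tert-butyl group. N1 has a formal plus charge and C9 a formal minus charge. The reaction as drawn is `CC(C)(C)c1cccc[c:7]1[N+:1]#[C-:9]>>CC(C)(C)c1cccc[c:7]1[C:9]#[N:1]`.

As drawn, from left to right, this step is a rearrangement of an isocyanide to a nitrile.

The bond C7-C9 forms and the bond C7-N1 breaks, and N1 ends up as the terminal atom. One would expect C7 to bridge N1 and C9 at the saddle point. The forecaster reasoned that the ring's pi system should help the bridging carbon. It expected a small penalty from the tert-butyl group in the bent saddle point. The forecaster thought the nitrile connectivity would be markedly stabler than the isocyanide with its formal charges. It assumed that the tert-butyl group would make little difference between the two ends.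

One convention for everything below: energies are given in electronic energy at ωB97M-V/def2-TZVP//B3LYP-D3(BJ)/def2-SVP in the gas phase, unless something else is named, and a barrier is counted from the reactant at its lowest located minimum. How high is the saddle point, then? The calculation finds a barrier of 38.4 kcal/mol in electronic energy above the reactant at its lowest located minimum at ωB97M-V/def2-TZVP//B3LYP-D3(BJ)/def2-SVP in the gas phase. The blind forecast of 39.0 kcal/mol for the barrier in electronic energy above the reactant at its lowest located minimum at ωB97M-V/def2-TZVP//B3LYP-D3(BJ)/def2-SVP in the gas phase lies 0.6 kcal/mol over the calculated value and counts as a hit.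

The same saddle point carries other numbers in other kinds of energy, so I go up the ladder from the bare electronic value. First comes a barrier of 36.7 kcal/mol in electronic energy with zero-point energy above the reactant at its lowest located minimum at ωB97M-V/def2-TZVP//B3LYP-D3(BJ)/def2-SVP in the gas phase. Next is a barrier of 36.6 kcal/mol in enthalpy above the reactant at its lowest located minimum at ωB97M-V/def2-TZVP//B3LYP-D3(BJ)/def2-SVP in the gas phase. The rung above that is a barrier of 36.9 kcal/mol in free energy (harmonic, 1 atm) above the reactant at its lowest located minimum at ωB97M-V/def2-TZVP//B3LYP-D3(BJ)/def2-SVP in the gas phase. Now the low modes get their own treatment. That version is a barrier of 37.0 kcal/mol in free energy (low modes after Grimme, 1 atm) above the reactant at its lowest located minimum at ωB97M-V/def2-TZVP//B3LYP-D3(BJ)/def2-SVP in the gas phase.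

The standard state of a free energy for dissolved species is the reference concentration at which every species is counted. On that footing the calculation has a barrier of 36.9 kcal/mol in free energy (harmonic, 1 M) above the reactant at its lowest located minimum at ωB97M-V/def2-TZVP//B3LYP-D3(BJ)/def2-SVP in the gas phase. Beside it stands a barrier of 37.0 kcal/mol in free energy (low modes after Grimme, 1 M) above the reactant at its lowest located minimum at ωB97M-V/def2-TZVP//B3LYP-D3(BJ)/def2-SVP in the gas phase.

Now the same geometries under other levels. With the saddle point and the minima on both sides kept as optimised at B3LYP-D3(BJ)/def2-SVP, the barrier in electronic energy above the reactant at its lowest located minimum in the gas phase comes to 43.1 kcal/mol at B3LYP-D3(BJ)/def2-SVP, 39.6 kcal/mol at ωB97X-D/6-311+G(d,p), 40.2 kcal/mol at ωB97X-D/def2-TZVP and 38.4 kcal/mol at ωB97M-V/def2-TZVP. In electronic energy in the gas phase, the change from B3LYP-D3(BJ)/def2-SVP to ωB97X-D/6-311+G(d,p)//B3LYP-D3(BJ)/def2-SVP lowers the barrier, counted from the reactant at its lowest located minimum, by 3.5 kcal/mol. Likewise, in electronic energy in the gas phase, the change from B3LYP-D3(BJ)/def2-SVP to ωB97X-D/def2-TZVP//B3LYP-D3(BJ)/def2-SVP lowers the barrier, counted from the reactant at its lowest located minimum, by 2.9 kcal/mol.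

That leaves the other end of the step, the nitrile `CC(C)(C)c1ccccc1C#N`. The computed path has a reaction energy in electronic energy between the minima at the two ends of the path at B3LYP-D3(BJ)/def2-SVP in the gas phase that comes to -19.8 kcal/mol. Next to this I note a reaction energy in electronic energy between the minima at the two ends of the path at ωB97M-V/def2-TZVP//B3LYP-D3(BJ)/def2-SVP in the gas phase that comes to -20.5 kcal/mol. The third entry is a reaction energy in electronic energy between the separate, relaxed molecules of the two sides at ωB97M-V/def2-TZVP//B3LYP-D3(BJ)/def2-SVP in the gas phase that comes to -20.5 kcal/mol. The blind forecast of -23.0 kcal/mol for the reaction energy in electronic energy between the separate, relaxed molecules of the two sides at ωB97M-V/def2-TZVP//B3LYP-D3(BJ)/def2-SVP in the gas phase lies 2.5 kcal/mol under the calculated value.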